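Which groups sit on or next to the reacting atoms in `[N-:8]=[N+:3]=[O:7].O=C(Oc1ccccc1)[CH:9]=[CH2:1]>>O=C(Oc1ccccc1)[C@@H:9]1[O:7][N:3]=[N:8][CH2:1]1`?

The step drawn here, read from left to right, is a 1,3-dipolar cycloaddition of nitrous oxide to an alkene.

What does the alkene carry? C9 bears one hydrogen and the ester group, which is attached through its carbonyl carbon. The second oxygen of that ester bears a phenyl ring of six carbons. C1 is the methylene end, with two hydrogens and no other substituent.

What does the other molecule bring? Nitrous oxide is a chain of three atoms, N8, N3 and O7, with no substituent at all. As drawn, N8 has a formal negative charge, N3 has a formal positive charge, and O7 has none. N3 is joined by a double bond to each of its two neighbours, and it stands in the middle of the chain. The two ends of the chain, N8 and O7, are the atoms that meet the alkene.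

Which end meets which carbon? The labels answer this. O7-C9 forms at the carbon with the ester group, and N8-C1 forms at the methylene end. These are the two new bonds.

What happens to the old bonds? C9-C1 drops to a single bond, and O7-N3 drops to a single bond. N8-N3 is drawn as a double bond on both sides of the arrow. No hydrogen moves, and no bond within the ester group or the phenyl ring changes.

What is new in the product? A ring of five atoms has closed through C9, O7, N3, N8 and C1, and the formal charges are gone. C9 is now a stereocentre, bearing O7, C1, its hydrogen and the ester group, while C1 is a ring methylene bonded to N8.

Geometries from B3LYP-D3(BJ)/def2-SVP; on them electronic energies in the gas phase, barriers from the separated molecules.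

The barrier of this step: 23.3 kcal/mol at B3LYP-D3(BJ)/def2-SVP; 25.8 kcal/mol at B3LYP-D3(BJ)/def2-TZVP; the move, +2.5 kcal/mol.

For that change the class's median is +3.5 kcal/mol over 75 steps computed alike; eight of ten lie between +3.0 kcal/mol and +4.0 kcal/mol; this step lies under the lower end of that span.

In eight of ten or more of these steps the class's median, added to the barrier at B3LYP-D3(BJ)/def2-SVP, gave the barrier at B3LYP-D3(BJ)/def2-TZVP to within 0.5 kcal/mol: on a next step of the class computed alike allow for that much.

For this step the sum did not come within the allowance: 26.8 kcal/mol, 1.0 kcal/mol from its barrier at B3LYP-D3(BJ)/def2-TZVP.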